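The bonds to be made and broken carry their atom labels in the reaction as drawn: `COC(=O)[C:6]1=[C:9](c2c(F)c(F)c(F)c(F)c2F)[C@H:1]2O[C@@H:2]1[CH:8]=[CH:3]2>>COC(=O)[c:6]1[c:9](-c2c(F)c(F)c(F)c(F)c2F)[cH:1]o[cH:2]1.[CH:3]#[CH:8]`. The step drawn here, read from left to right, is a retro-Diels-Alder loss of an alkyne from a 7-oxanorbornadiene to a furan.

Two bonds have to break, C1-C3 and C2-C8. No bond forms between atoms that were apart. Four other bonds keep their atoms and change their order: C1-C9, C6-C2, C8-C3 and C9-C6. One molecule goes in and two come out, all neutral as drawn.

The reactant is a bicycle. Its six-membered carbon ring runs through C1, C9, C6, C2, C8 and C3, and one oxygen atom bridges C1 and C2. These two bridgehead carbons each bear one hydrogen; C1 is joined to C9 and C3, and C2 to C6 and C8. The ring holds two double bonds, C9-C6 and C8-C3. C6 bears the methyl ester group, joined through its carbonyl carbon. C9 bears the pentafluorophenyl ring, joined through the one ring carbon that carries no fluorine. C3 and C8 each bear one hydrogen and nothing else.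

With C1-C3 and C2-C8 broken, C3 and C8 leave as acetylene, and C8-C3 rises to a triple bond. The new ring is the five-membered furan of C1, C9, C6, C2 and the oxygen: C1-C9 and C6-C2 each rise to a double bond, and C9-C6 drops to a single bond. The oxygen stays bonded to C1 and C2, and no hydrogen changes its carbon. The ester group and the pentafluorophenyl ring stay on C6 and C9.

Counted from the reactant at its lowest located minimum: electronic energies, gas phase, geometries from B3LYP-D3(BJ)/def2-SVP throughout. This step's barrier reads 37.9 kcal/mol at B3LYP-D3(BJ)/def2-SVP and 42.3 kcal/mol at ωB97M-V/def2-TZVP, a move by +4.4 kcal/mol. The class's own record, 153 steps computed alike: a median move of +5.4 kcal/mol, eight of ten from +3.9 kcal/mol to +7.1 kcal/mol: this step lies inside that span. What to allow for on a next step of this class computed alike: 1.7 kcal/mol around the barrier at B3LYP-D3(BJ)/def2-SVP with the class's median added, as in eight of ten or more of these steps. Tried on this step: 43.3 kcal/mol expected, 42.3 kcal/mol found at ωB97M-V/def2-TZVP: off by 1.0 kcal/mol, inside the allowance.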